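I begin with what is drawn: `C1(C(=O)OCC)N2[C@@H:7]([CH:1]=[C:2](N=C2SC=1)/C=C/c1ccc(OC)cc1)c1ccc(cc1)OC.O=C1c2c(cccc2)C([N:4]1[O:8])=O>>C1(=CSC2=N[C:2](/C=C/c3ccc(cc3)OC)=[CH:1][C:7](N21)c1ccc(OC)cc1)C(=O)OCC.c1c2C(=O)[N:4](C(c2ccc1)=O)[OH:8]`.

The drawing shows a hydrogen atom transfer to the phthalimide N-oxyl radical.

I read the left side. C7 carries H7, a ring nitrogen, C1 and an aryl ring with a para methoxy group. C1 is double bonded to C2. C2 carries the styryl arm. In the phthalimide oxyl, O8 sits on N4 and bears the unpaired electron. Now the right side. The former H7 is bonded to O8, and C7 is drawn as a carbon radical. So H7-O8 forms and C7-H7 breaks. That much is fixed by the drawing.

Next I take up the forecast. The forecaster had the structures, the changing bonds, the method and the questions, and no number. The forecaster reasoned that C7 would be an unusually activated site. It thought the aryl ring and the neighbouring nitrogen should stabilise the developing radical. It pictured the unpaired electron spreading over a long conjugated system. The forecaster expected the carbon-hydrogen bond at C7 to be very weak. That bond should be much weaker than the oxygen-hydrogen bond formed. The step should then be clearly exothermic. The forecaster argued that polar charge transfer toward the electrophilic oxyl should further stabilise the transition state. Two factors should keep the barrier from vanishing. The hydrogen on C7 should be hard to reach past the aryl group, and overlap between the breaking bond and the pi system should need some reorganisation. It guessed a figure for the barrier from these points. The forecaster reasoned that an exothermic step should have an early transition state. It expected the C7-H7 bond to be only moderately stretched. It expected the H7-O8 distance to remain somewhat longer.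

I turn to the calculation: gas-phase free energy (298 K and 1 atm, low modes treated after Grimme) is meant, measured from the complex of the two partners.

The origin of the energies and coordinates is OrbMol v2 (a neural network potential). The potential was built to copy ωB97M-V with def2-TZVPD. Every electronic energy carries a correction from a small network taught on related steps at the potential's target DFT level.

I take the energy of the whole step. The calculation gives a -16.8 kcal/mol reaction energy between the two end minima, with the products still together as one complex.

How high does the barrier lie? I get a 6.9 kcal/mol barrier. The blind guess of 8.0 kcal/mol for the barrier turned out 1.1 kcal/mol too high. A single arrangement and conformer of the partners was followed, and a lower one is not ruled out.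

I go on to geometry, and I keep the pictures side by side. I check the bonds around C7 for a start. The C1-C7 bond shows a C1-C7 length of 1.50 Å at the path's start, a C1-C7 distance of 1.46 Å at the saddle and a C1-C7 distance of 1.36 Å at the product end. Its neighbour C2-C1 shows a C2-C1 distance of 1.34 Å at the reactant end of the path, a C2-C1 distance of 1.37 Å at the saddle point and a C2-C1 distance of 1.42 Å in the path's last minimum.

Now the oxyl itself. Its N4-O8 bond shows an N4-O8 separation of 1.25 Å at the path's reactant end, an N4-O8 distance of 1.31 Å in the transition state and an N4-O8 distance of 1.36 Å in the path's last minimum.

That leaves the two bonds to the moving hydrogen. I take the carbon side. The substrate has C7-H7 measuring 1.09 Å at the path's start. The transition state has a C7-H7 separation of 1.20 Å at the saddle point, and the forecast of 1.25 Å for C7-H7 lay 0.05 Å too long.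

I finish on the oxygen side. The product has H7-O8 measuring 0.97 Å at the path's product end. The saddle point has H7-O8 of length 1.46 Å in the transition state; the forecast of 1.30 Å for H7-O8 came out 0.16 Å too short. A hydrogen bond that is not drawn joins the former H7 to an ester oxygen at the end. The saddle point lies below the separated partners. The correction enters the electronic energy only, and the thermal terms are the potential's own.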